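`N[O:6][CH:2]1NO[C:1](=O)[O:7]1`

The aminooxy group on C2 is the place to start in this drawing; C2 also carries one hydrogen, the ring nitrogen and the ring oxygen O7, and O7 is bonded in turn to the carbonyl carbon C1: `N[O:6][CH:2]1NO[C:1](=O)[O:7]1>>N[O:6][C:1](=O)ON[CH:2]=[O:7]`. What changes in this step is this: a carbon-oxygen bond forms, two carbon-oxygen bonds break and a carbon-oxygen single bond becomes a double bond; the class of this step holds steps that start from one molecule, taken from two public data sets and computed anew, that share one pattern of such changes with it. Membership goes by the changing bonds and by which of them share an atom, not by what else the molecule bears; the largest member has 10 non-hydrogen atoms.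

The reactant is a single molecule with one ring of five atoms: C2, the ring nitrogen, a second ring oxygen, C1 and O7. C2 is a saturated carbon with three heteroatoms on it: O6 outside the ring, and the nitrogen and O7 inside it. O6 in turn carries the terminal amino group. C1 is double-bonded to its own oxygen and single-bonded to two ring oxygens, O7 and the one attached to the ring nitrogen.

Four bonds change, all between C1, C2, O6 and O7. C2-O6 breaks and C1-O6 forms. C1-O7 breaks and the ring opens, while C2-O7 rises to a double bond. At the saddle point C1, O6, C2 and O7 form a ring of four atoms. The product is an open chain: C1 now bears O6, its carbonyl oxygen and the oxygen attached to the nitrogen, and C2 is a formyl carbon on that nitrogen, with O7 as its carbonyl oxygen.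

Measured from the minimum at the reactant end of the path, the two barriers share one level, B3LYP-D3(BJ)/def2-SVP, which also gave geometries and harmonic frequencies; the gas counts as ideal, 1 atm, 298.15 K; in this class one molecule passes through the saddle point. To the electronic barrier are added the changes in zero-point energy and thermal enthalpy and the entropy term, which is minus the temperature times the change in entropy. This step's barrier: 54.8 kcal/mol in electronic energy, 53.5 kcal/mol in free energy; the correction is -1.3 kcal/mol. Among 110 steps of this class the correction runs from -3.4 kcal/mol to -0.9 kcal/mol in four cases of five, with -2.1 kcal/mol as its median; the step told here lies inside that range. Taking 2.1 kcal/mol off the electronic barrier of each of these steps gave the one in free energy to within 1.3 kcal/mol in at least four cases in five: the margin to keep. The rule's answer for this step is 52.7 kcal/mol, the calculated barrier 53.5 kcal/mol; they part by 0.8 kcal/mol: inside the margin.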